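In `c1c[c:7]([N:8]=[N+:2]=[N-:1])[n:6]cc1C1CC1>>c1c[c:7]2[n:8][n:2][n:1][n:6]2cc1C1CC1`, N6-N1 is the one bond to be made, and no bond has to be broken. The step drawn here, read from left to right, is an azide-tetrazole ring closure. The reactant is a pyridine ring with an azide group on C7, the ring carbon bonded directly to the ring nitrogen N6. The azide chain leaves C7 through N8 and ends at N1, with a formal positive charge drawn on the central N2 and a formal negative charge on the terminal N1. The ring carbon two atoms along from N6 bears a cyclopropyl group, and that carbon stands para to C7. The new N6-N1 bond joins the terminal azide nitrogen to the ring nitrogen, so C7, N8, N2, N1 and N6 make up a five-membered ring in the product. This tetrazole ring is fused to the six-membered ring, and the two rings share C7 and N6. N6, bonded to two atoms in the reactant, is bonded to three in the product. C7-N8 gains double-bond character, and the product is drawn with no formal charges. Every barrier is taken from the reactant at its lowest located minimum; one level serves throughout, B3LYP-D3(BJ)/def2-SVP, and the energies are electronic; the geometries are those optimised in the gas phase, and a solvent model enters by single-point energies on them. For this step a barrier of 21.1 kcal/mol in the gas phase stands beside one of 19.4 kcal/mol in a conductor-like polarizable continuum model of acetonitrile: a change of -1.7 kcal/mol. Taking the 414 counted steps of the class together, this change of medium moves the barrier by -1.2 kcal/mol in the median; -1.8 kcal/mol to -0.5 kcal/mol covers eight of ten steps; this step belongs to those counted and lies within that span. Where a further step of this class comes in, the estimate of the barrier in the conductor-like model of acetonitrile is the value in the gas phase less 1.2 kcal/mol; the margin on that is 0.7 kcal/mol, the span's greatest distance from the median; no error of a continuum model is in that margin, only the spread of the shift; the margin of this class is larger than half of its median shift (0.7 kcal/mol against 1.2 kcal/mol): in eight of ten counted steps the barrier shifts the same way, by -1.8 kcal/mol at one end and -0.5 kcal/mol at the other. Taking this step as the case, 21.1 kcal/mol less 1.2 kcal/mol is 19.9 kcal/mol, and the calculation in the conductor-like model of acetonitrile has 19.4 kcal/mol, and that leaves 0.5 kcal/mol, inside the margin; the barrier in the gas phase, left as it is, lies 1.7 kcal/mol from the value computed in the conductor-like model of acetonitrile.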